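The step is drawn as `[BH3-:9][NH3+:5].CCC[C@@H](C)[CH:7]=[O:8]>>[BH2:9][NH2:5].CCC[C@@H](C)[CH2:7][OH:8]`. The step drawn here, read from left to right, is a transfer of two hydrogens from an amine borane to a carbonyl group. On the reactant side, `[BH3-:9][NH3+:5]` bears formal charges on its two heavy atoms, negative on boron B9 and positive on nitrogen N5; H9 sits on B9 and H5 on N5. Its partner `CCC[C@@H](C)[CH:7]=[O:8]` is an aldehyde whose carbonyl carbon C7 is double-bonded to O8 and carries one unnamed hydrogen; the carbon next to C7 is a stereocentre bearing a methyl and a propyl group. On the product side stand `[BH2:9][NH2:5]`, with B9 and N5 drawn free of formal charge, and the primary alcohol `CCC[C@@H](C)[CH2:7][OH:8]`. Two bonds are new there: H5-O8, which makes O8 a hydroxyl oxygen, and H9-C7, which gives C7 its second hydrogen. Two bonds are gone: H5-N5 and B9-H9. The two lost bonds lie on the neighbouring atoms B9 and N5, and the two new bonds lie on the neighbouring atoms C7 and O8. C7-O8 drops to a single bond. Throughout this class two molecules become two others; geometries, harmonic frequencies and energies are all computed at B3LYP-D3(BJ)/def2-SVP in the gas phase; a reaction energy here is the product side's energy less the reactant side's, taken between the separate, relaxed molecules of the two sides; free energies are for ideal gases at 298.15 K, each species at 1 atm. The electronic reaction energy of this step, -21.1 kcal/mol, becomes -19.4 kcal/mol in free energy: the correction amounts to +1.7 kcal/mol. By itself the entropy term is +0.2 kcal/mol: no molecule is gained or lost, so little free motion is traded for vibration or back; the remaining +1.5 kcal/mol of the correction comes from zero-point energy and thermal enthalpy. Across all classes, over 2,071 computed steps in which two molecules become two others (none larger than 23 non-hydrogen atoms), +1.9 kcal/mol is the median correction, and from +0.1 kcal/mol to +3.7 kcal/mol lie four in five; where no class is known, add 1.9 kcal/mol to the electronic reaction energy and keep a margin of 1.8 kcal/mol. A step run backwards has the opposite correction, though, so that estimate holds only for steps like those counted. Counting this class alone, 296 steps give a median correction of +2.2 kcal/mol, four in five between +1.1 kcal/mol and +2.9 kcal/mol; the step told here stands inside that range. The class's rule gives a further step's reaction energy in free energy as its electronic reaction energy plus 2.2 kcal/mol, give or take 1.1 kcal/mol, as far as that range reaches from the median; what the margin covers is the correction's spread, not the error of a reaction energy. The coarser rule, worked on this step, gives -19.2 kcal/mol where the calculation has -19.4 kcal/mol: 0.2 kcal/mol apart, inside the coarser rule's margin of 1.8 kcal/mol. The class's rule on this step: -21.1 kcal/mol plus 2.2 kcal/mol gives -18.9 kcal/mol, 0.5 kcal/mol from the computed -19.4 kcal/mol, inside the class's margin of 1.1 kcal/mol; of the two the rule by the count of molecules lands nearer.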